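`Cc1ccc([C:2]2=[CH:3][CH:5]=[CH:8][C@@:6]2(C)[CH:7]=O)cc1`

Start with the ring as drawn, and tell me what you see. C6 is a ring carbon carrying two groups: a methyl group and the formyl group whose carbon is C7. Its ring neighbour C2 carries a para-tolyl group and is drawn with a double bond to C3. The five-membered ring holds a second double bond, C5-C8. Now put the two sides next to each other: `Cc1ccc([C:2]2=[CH:3][CH:5]=[CH:8][C@@:6]2(C)[CH:7]=O)cc1>>Cc1ccc([C@:2]2([CH:7]=O)[CH:3]=[CH:5][CH:8]=[C:6]2C)cc1`. What has changed? The formyl group stands on C2 on the right-hand side, and the methyl group has stayed on C6. So C7-C2 forms and C7-C6 breaks. In the drawing, C6-C8 and C3-C5 each rise to a double bond, while C2-C3 and C5-C8 each drop to a single bond. As drawn, from left to right, this step is a [1,5]-sigmatropic shift of an acyl group around a cyclopentadiene ring.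

The saddle point and the minima on both sides were optimised at B3LYP-D3(BJ)/def2-SVP in the gas phase, and every other level you meet here is a single point on those geometries. That leaves two open questions. How high is the barrier for this shift from C6 to C2? And how far does that number differ from level to level?

Unless something else is named, an energy here is an electronic energy at B3LYP-D3(BJ)/def2-SVP in the gas phase, and a barrier is counted from the reactant at its lowest located minimum. Begin at the geometry's own level. The calculation gives a barrier in electronic energy above the reactant at its lowest located minimum at B3LYP-D3(BJ)/def2-SVP in the gas phase that comes to 17.3 kcal/mol. What about the two sides of the step? For them you have a reaction energy in electronic energy between the separate, relaxed molecules of the two sides at B3LYP-D3(BJ)/def2-SVP in the gas phase that comes to 5.4 kcal/mol.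

Now keep the geometries and swap the basis set. For the saddle point you get a barrier in electronic energy above the reactant at its lowest located minimum at B3LYP-D3(BJ)/6-31G(d)//B3LYP-D3(BJ)/def2-SVP in the gas phase that comes to 17.8 kcal/mol. The step then carries a reaction energy in electronic energy between the separate, relaxed molecules of the two sides at B3LYP-D3(BJ)/6-31G(d)//B3LYP-D3(BJ)/def2-SVP in the gas phase that comes to 5.6 kcal/mol. What is the shift? Going from B3LYP-D3(BJ)/def2-SVP to B3LYP-D3(BJ)/6-31G(d)//B3LYP-D3(BJ)/def2-SVP, in electronic energy in the gas phase, moves the barrier, counted from the reactant at its lowest located minimum, by 0.5 kcal/mol, which counts as about the same.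

Try a third basis set with that functional. The step now has a barrier in electronic energy above the reactant at its lowest located minimum at B3LYP-D3(BJ)/def2-TZVP//B3LYP-D3(BJ)/def2-SVP in the gas phase that comes to 17.0 kcal/mol. Beside it stands a reaction energy in electronic energy between the separate, relaxed molecules of the two sides at B3LYP-D3(BJ)/def2-TZVP//B3LYP-D3(BJ)/def2-SVP in the gas phase that comes to 5.6 kcal/mol. And the shift? Going from B3LYP-D3(BJ)/def2-SVP to B3LYP-D3(BJ)/def2-TZVP//B3LYP-D3(BJ)/def2-SVP, in electronic energy in the gas phase, moves the barrier, counted from the reactant at its lowest located minimum, by 0.3 kcal/mol, which counts as about the same.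

Next comes a second functional, taken with two basis sets, one at a time. The first of them yields a barrier in electronic energy above the reactant at its lowest located minimum at M06-2X/6-31G(d)//B3LYP-D3(BJ)/def2-SVP in the gas phase that comes to 16.8 kcal/mol. For the two sides you find a reaction energy in electronic energy between the separate, relaxed molecules of the two sides at M06-2X/6-31G(d)//B3LYP-D3(BJ)/def2-SVP in the gas phase that comes to 5.2 kcal/mol. Against the geometry's own level, what do you see? Going from B3LYP-D3(BJ)/def2-SVP to M06-2X/6-31G(d)//B3LYP-D3(BJ)/def2-SVP, in electronic energy in the gas phase, moves the barrier, counted from the reactant at its lowest located minimum, by 0.6 kcal/mol, which counts as about the same.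

One level remains. There the step shows a barrier in electronic energy above the reactant at its lowest located minimum at M06-2X/6-311+G(d,p)//B3LYP-D3(BJ)/def2-SVP in the gas phase that comes to 16.0 kcal/mol. The two sides come with a reaction energy in electronic energy between the separate, relaxed molecules of the two sides at M06-2X/6-311+G(d,p)//B3LYP-D3(BJ)/def2-SVP in the gas phase that comes to 4.8 kcal/mol. And the last shift? Going from B3LYP-D3(BJ)/def2-SVP to M06-2X/6-311+G(d,p)//B3LYP-D3(BJ)/def2-SVP, in electronic energy in the gas phase, lowers the barrier, counted from the reactant at its lowest located minimum, by 1.3 kcal/mol.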